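The 2-fluorophenyl member: `Fc1ccccc1[C:5]1=[C:1](C(F)(F)F)[CH2:7][N:3]=[N:2][CH2:6]1>>Fc1ccccc1[C:5]([C:1](C(F)(F)F)=[CH2:7])=[CH2:6].[N:3]#[N:2]`

The isopropyl member: `CC(C)[C:5]1=[C:1](C(F)(F)F)[CH2:7][N:3]=[N:2][CH2:6]1>>CC(C)[C:5]([C:1](C(F)(F)F)=[CH2:7])=[CH2:6].[N:3]#[N:2]`

Each of the two reactions drawn here, read from left to right, is a retro-Diels-Alder loss of dinitrogen from a 3,6-dihydropyridazine to a diene.

One group is changed between the two structures. The 2-fluorophenyl member carries on C5 a benzene ring with a fluorine on the ring carbon next to the point of attachment, and the isopropyl member carries on C5 a carbon with two methyl groups and one hydrogen. The rest of the drawing is common to both. Each reactant is a six-membered ring of C5, C1, C7, N3, N2 and C6, with a double bond between C5 and C1 and a double bond between N2 and N3. C7 and C6 are methylene carbons, each bonded to one ring nitrogen. A trifluoromethyl group stands on C1.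

In both reactions C7-N3 breaks and C6-N2 breaks, and no bond forms between atoms that were apart. Of the bonds that remain, C7-C1 rises to a double bond, C5-C6 rises to a double bond, C1-C5 drops to a single bond, and N2-N3 rises to a triple bond. C5, the carbon that bears the changed group, keeps all its neighbours and stands next to C6, the carbon that parts from N2. The products are dinitrogen, from N2 and N3, and an open chain of C6, C5, C1 and C7, with methylene ends at C6 and C7, the trifluoromethyl group on C1 and the changed group on C5.

Which barrier is the lower is said only for gaps over 1.0 kcal/mol; the zero of both barriers is the reactant at its lowest located minimum; the barriers are given at B3LYP-D3(BJ)/def2-SVP, in the gas phase, all of them; each structure is optimised at B3LYP-D3(BJ)/def2-SVP, and the harmonic frequencies are computed on it at the same level; a free energy here means 298.15 K and an ideal gas at 1 atm for every molecule.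

In electronic energy the calculation gives 12.0 kcal/mol for the 2-fluorophenyl member and 10.7 kcal/mol for the isopropyl member, a gap of 1.3 kcal/mol with the isopropyl member as the lower.

In free energy one finds a barrier of 9.5 kcal/mol for the 2-fluorophenyl member and of 9.2 kcal/mol for the isopropyl member; at 0.3 kcal/mol apart the two are too close to call.

The barriers move by -2.5 kcal/mol for the 2-fluorophenyl member and by -1.5 kcal/mol for the isopropyl member between electronic energy and free energy; the gap, the isopropyl member's barrier less the 2-fluorophenyl member's, goes from -1.3 kcal/mol to -0.3 kcal/mol: a move of 1.0 kcal/mol.

Taking the counted pairs of the class together, 315 pairs of 253 reactions, the same change of the kind of energy moves a barrier by 1.8 kcal/mol in the median and a pair's gap by 0.4 kcal/mol, sizes without sign; eight of ten gaps move by 0.7 kcal/mol or less; of the 144 pairs whose gap is called in electronic energy, the order in free energy is the same in 120, the reverse in none and too close to call in 24; this pair is among those counted.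

For a further pair of this class, carry the gap over from electronic energy to free energy unchanged and allow 0.7 kcal/mol, which covers eight cases of ten; a barrier by itself moves by 1.8 kcal/mol in the median, at least twice as far as a gap (0.4 kcal/mol); these numbers are on the change of the kind of energy alone, not on how true the harmonic treatment is.

Here the gap moves by 1.0 kcal/mol, which is beyond the allowance of 0.7 kcal/mol; and the order that is called in electronic energy cannot be called in free energy.

How often such an estimate holds was counted on some computed cases of the class; for further cases it may hold less often.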